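Question: for the ring closure `C/[C:1]([C:3](N)=[O:6])=[CH:7]\N>>C[C:1]1=[C:3](N)[O:6][CH:7]1N`, what would a forecast from the structures alone say about the barrier, the forming bond and the transition state, and what does the calculation give?

The forecaster could see the two drawn structures, the list of bonds that change, the level of theory and the medium. It could see no energy, no distance, no bond order and no charge. The reactant `C/[C:1](=[CH:7]\N)[C:3](N)=[O:6]` holds a chain of four reacting atoms: O6 is doubly bonded to C3, C3 is singly bonded to C1, and C1 is doubly bonded to C7. C3 and C7 each bear an amino group, and C1 bears a methyl group. In the product `C[C:1]1=[C:3](N)[O:6][CH:7]1N` the new bond C7-O6 forms, so a ring of four atoms closes. C1-C7 drops to a single bond, C3-C1 rises to a double bond, and C3-O6 drops to a single bond.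

The forecaster reasoned that this is an electrocyclic closure of a chain with four electrons, and that the two ends would have to twist on the way. It expected the small ring to be costly to build, and it expected the conjugation of the amide group to be lost. The forecaster thought that the amino group on C3 would make O6 a better nucleophile, and that the amino group on C7 would support a polarised transition structure. The forecaster judged that the costs would outweigh these aids, so the barrier should be high. The forecaster held that the product shape would be reached only once the ends are pyramidal. It therefore expected a short C7-O6 contact at the saddle point, and it expected a transition state close to the product.

Now the calculation, geometry to begin with. The reacting atoms form a ring of four atoms at the saddle point, and along the path the bonds change in one stage. The calculation gives a C7-O6 distance of 1.90 Å at the transition state, to be set beside a C7-O6 distance of 1.55 Å at the product end of the path.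

How far have the bonds changed there? A word on definitions: the charges are IAO charges and the bond orders are of Wiberg's kind, in the IAO basis, at B3LYP-D3(BJ)/def2-SVP. The calculation finds C7-O6 with a bond order of 0.46 at the transition state, and C7-O6 has made 58% of its change in bond order. Around the ring it finds C1-C7 with a bond order of 1.06, C3-C1 with a bond order of 1.45 and C3-O6 with a bond order of 1.22.

Where does the charge sit? For the carbon end the calculation gives a charge of 0.01 e on C7 at the reactant end of the path and a charge of 0.18 e on C7 at the transition state. For the oxygen end it gives a charge of -0.53 e on O6 at the reactant end of the path and a charge of -0.53 e on O6 at the transition state.

How high is the climb? On the convention: what follows is electronic energy at M06-2X/def2-TZVP on geometries from B3LYP-D3(BJ)/def2-SVP in the gas phase wherever nothing else is named, with each barrier counted from the minimum at the reactant end of the path. The calculation gives a barrier of 44.7 kcal/mol in electronic energy above the minimum at the reactant end of the path at M06-2X/def2-TZVP//B3LYP-D3(BJ)/def2-SVP in the gas phase. For the step from end to end it gives a reaction energy of 37.0 kcal/mol in electronic energy between the minima at the two ends of the path at M06-2X/def2-TZVP//B3LYP-D3(BJ)/def2-SVP in the gas phase.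

The verdicts follow, guess by guess. On the height: the blind forecast of 38.0 kcal/mol for the barrier in electronic energy above the minimum at the reactant end of the path at M06-2X/def2-TZVP//B3LYP-D3(BJ)/def2-SVP in the gas phase came out 6.7 kcal/mol too low. On the forming bond: the blind forecast of 1.90 Å for C7-O6 at the transition state came out exactly right, which counts as a hit. On the place of the saddle point along the path: the blind forecast that the transition state would be late does not hold: this is a central transition state.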